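The step is drawn as `CO[C:9](=[CH2:2])[O:3][CH2:4][C:7]#[C:1]c1ccoc1>>CO[C:9]([CH2:2][C:1](c1ccoc1)=[C:7]=[CH2:4])=[O:3]`. On the left, C9 bears a methoxy group and O3 and is double-bonded to the methylene end C2. O3 is also bonded to the methylene carbon C4, which is attached to the alkyne carbon C7, and the other alkyne carbon, C1, bears a furan ring. The atoms C2, C9, O3, C4, C7 and C1 thus make a chain of six atoms, with a double bond at one end and a triple bond at the other. The new bond C2-C1 forms and O3-C4 breaks. C9-O3 rises to a double bond, C4-C7 rises to a double bond, and C2-C9 drops to a single bond. C7-C1, drawn triple on the left, is drawn double on the right, where C7 is the middle carbon of an allene with the ends C1 and C4. C9 is now the carbonyl carbon of a methyl ester, and the furan ring stays on C1. The step drawn here, read from left to right, is a propargyl Claisen-type [3,3]-sigmatropic rearrangement to an allene. At the saddle point the reacting atoms form a ring of six atoms.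

The saddle point and the minima on both sides were optimised at B3LYP-D3(BJ)/def2-SVP; B3LYP/def2-SVP and PBE0-D3(BJ)/def2-TZVP are single points on those geometries. What does leaving out the dispersion term do to the barrier, what does the move to PBE0-D3(BJ)/def2-TZVP do, and how high is the barrier at each level? Energies are given in electronic energy at B3LYP-D3(BJ)/def2-SVP in the gas phase and a barrier is counted from the minimum at the reactant end of the path, unless something else is named. The dispersion term comes in here: at B3LYP-D3(BJ)/def2-SVP, in electronic energy, the D3(BJ) dispersion term lowers the barrier, counted from the minimum at the reactant end of the path, by 3.3 kcal/mol. The second single point comes next: from B3LYP-D3(BJ)/def2-SVP to PBE0-D3(BJ)/def2-TZVP//B3LYP-D3(BJ)/def2-SVP the barrier, counted from the minimum at the reactant end of the path, moves by 0.5 kcal/mol: the two values count as about the same; both barriers are in electronic energy in the gas phase. Now the barriers themselves, in the same order of levels. Starting from `C=C(OC)OCC#Cc1ccoc1`, the path to the saddle point carries an 18.7 kcal/mol barrier above the minimum at the reactant end of the path, in electronic energy at B3LYP-D3(BJ)/def2-SVP in the gas phase. With the dispersion term left out, the calculation gives a 22.0 kcal/mol barrier above the minimum at the reactant end of the path, in electronic energy at B3LYP/def2-SVP//B3LYP-D3(BJ)/def2-SVP in the gas phase. The remaining single point has a 19.2 kcal/mol barrier above the minimum at the reactant end of the path, in electronic energy at PBE0-D3(BJ)/def2-TZVP//B3LYP-D3(BJ)/def2-SVP in the gas phase.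

The two ends of the path are `C=C(OC)OCC#Cc1ccoc1` and the allene `C=C=C(CC(=O)OC)c1ccoc1`. Between them, the optimised structures have a reaction energy that comes to -41.6 kcal/mol between the minima at the two ends of the path, in electronic energy at B3LYP-D3(BJ)/def2-SVP in the gas phase. With the dispersion term left out, the figure is a reaction energy that comes to -39.1 kcal/mol between the minima at the two ends of the path, in electronic energy at B3LYP/def2-SVP//B3LYP-D3(BJ)/def2-SVP in the gas phase. The series closes with a reaction energy that comes to -42.6 kcal/mol between the minima at the two ends of the path, in electronic energy at PBE0-D3(BJ)/def2-TZVP//B3LYP-D3(BJ)/def2-SVP in the gas phase.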